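A trifluoroacetyl group on the negatively charged nitrogen of `C/N=[N+](\C)[N-]C(=O)C(F)(F)F` and an ethyl ester group on one alkyne carbon of `C#CC(=O)OCC` are what the drawn structures place beside the reacting atoms: `C/[N:6]=[N+:5](\C)[N-:8]C(=O)C(F)(F)F.CCOC(=O)[C:2]#[CH:4]>>CCOC(=O)[C:2]1=[CH:4][N:8](C(=O)C(F)(F)F)[N:5](C)[N:6]1C`. As drawn, from left to right, this step is a 1,3-dipolar cycloaddition of an azimine to an alkyne.

The azimine is a chain of three nitrogens. N6 bears one methyl group and is joined by a double bond to N5. N5 bears the second methyl group and the formal positive charge, and a single bond joins it to N8. N8 bears the formal negative charge and is bonded directly to the carbonyl carbon of the trifluoroacetyl group, whose other neighbour is the trifluoromethyl group. In the alkyne, a triple bond joins C2 and C4. C2 is bonded directly to the carbonyl carbon of the ester group, and C4 bears a single hydrogen.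

The outer nitrogens of the chain, N6 and N8, are the atoms that bond to the alkyne carbons. N6-C2 forms, joining the methyl-bearing N6 to the ester-bearing carbon. N8-C4 forms in the same step, joining the acylated nitrogen to the carbon that bears the hydrogen. N6-N5 drops to a single bond, and C2-C4 drops from a triple bond to a double bond. New in the product is a five-membered ring of C2, C4, N8, N5 and N6, which carries no formal charges; N6 and N5 each bear a methyl group, N8 the trifluoroacetyl group, C2 the ester group and C4 its hydrogen.

Gas phase, electronic energies, barriers from the complex of the two partners; the geometries come from B3LYP-D3(BJ)/def2-SVP. From the separated molecules this step's barrier at B3LYP-D3(BJ)/def2-SVP reads 1.1 kcal/mol; they first bind to a complex 13.9 kcal/mol below them, and from that complex the barriers here are counted. The depth of the complex is no sharp number here: in a double-zeta basis close partners borrow each other's basis functions, and that lowers both the complex and the transition state by a few kcal/mol against the separated molecules. The barrier of this step: 15.0 kcal/mol at B3LYP-D3(BJ)/def2-SVP; 17.2 kcal/mol at ωB97M-V/def2-TZVP; the move, +2.2 kcal/mol. The class's own record, 304 steps computed alike: a median move of +3.1 kcal/mol, eight of ten from +1.9 kcal/mol to +4.6 kcal/mol: this step lies inside that span. The barrier at B3LYP-D3(BJ)/def2-SVP with the class's median added came within 1.5 kcal/mol of the barrier at ωB97M-V/def2-TZVP in eight of ten or more of these steps: allow for as much on a next step of the class. For this step too the sum came within the allowance: 18.1 kcal/mol, 0.9 kcal/mol from its barrier at ωB97M-V/def2-TZVP; without the median added the miss is 2.2 kcal/mol; this step is one of the 304 steps counted.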